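The groups at the reacting atoms can be read directly from the drawn reaction, `OC[c:8]1[n:3][n:7][cH:9][n:5][n:1]1.CO[C:11]#[CH:6]>>CO[C:11]1=[CH:6][C@:8]2(CO)[N:3]=[N:7][C@H:9]1[N:5]=[N:1]2`. The step drawn here, read from left to right, is a Diels-Alder reaction of an azine with an alkyne. The azine is a six-membered ring of two carbons and four nitrogens, with the carbons C8 and C9 opposite each other. C8 carries a hydroxymethyl group and C9 a hydrogen. The alkyne is terminal: C11 carries a methoxy group and C6 a hydrogen. Two bonds form, C8-C6 and C9-C11, joining the alkyne carbons to the two ring carbons. C8-N1, C8-N3, N5-C9 and N7-C9 each drop to a single bond. N1-N5 and N3-N7 each rise to a double bond, and C6-C11, a triple bond in the alkyne, is a double bond in the product. What is new in the product is its bicyclic frame: C8 and C9 are bridgeheads linked by three two-atom bridges, N3-N7, N1-N5 and C6-C11. The geometries come from B3LYP-D3(BJ)/def2-SVP; the barriers, electronic energies in the gas phase, count from the separated molecules. From B3LYP/def2-SVP to B3LYP-D3(BJ)/def2-SVP this step's barrier goes from 17.3 kcal/mol to 9.5 kcal/mol: by -7.8 kcal/mol. In its class 182 steps are computed alike, median move -9.1 kcal/mol; between -10.9 kcal/mol and -7.2 kcal/mol fall eight of ten moves: this step lies inside that span. Take the barrier at B3LYP/def2-SVP of a next step computed alike and add the median of its class; the barrier at B3LYP-D3(BJ)/def2-SVP should lie within 1.9 kcal/mol of that: in the class itself that held for eight of ten or more of the steps. Left as they are, this step's two barriers are 7.8 kcal/mol apart; after the median is added the sum, 8.2 kcal/mol, stands 1.3 kcal/mol away, within the allowance. This step is one of the 182 steps counted.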